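In the reaction as drawn, `COC(=O)[C:7]1=[C:1](C(C)C)[N:8](C)[C:2](=[O:6])[C:9]1=[O:10]>>COC(=O)[C:7](/[C:1](C(C)C)=[N:8]/C)=[C:9]=[O:10].[C-:2]#[O+:6]`, a methyl group sits on N8, an isopropyl group on C1 and a methyl ester group on C7, while C2 and C9 carry the carbonyl oxygens O6 and O10 respectively.

As drawn, from left to right, this step is a loss of carbon monoxide from a pyrrole-2,3-dione to an imidoylketene.

The reactant `COC(=O)[C:7]1=[C:1](C(C)C)[N:8](C)[C:2](=[O:6])[C:9]1=[O:10]` is built on a five-membered ring of one nitrogen and four carbons. Around that ring N8 is bonded to C2, C2 to C9, C9 to C7, C7 to C1 and C1 back to N8, and the bond between C7 and C1 is the one carbon-carbon double bond inside it. C2 is the carbonyl carbon of an amide whose nitrogen is N8, and C9 is a ketone carbonyl carbon lying between C2 and C7.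

The product side holds two molecules. One is the open-chain `C/N=C(/C(=C=O)C(=O)OC)C(C)C`. The other is `[C-:2]#[O+:6]`, carbon monoxide, made up of C2 and O6 alone and drawn with a triple bond, a formal negative charge on C2 and a formal positive charge on O6.

Two bonds break, N8-C2 and C2-C9, and these are the two links that tie C2 into the ring. No pair of atoms is joined on the product side that was unjoined in the reactant. What is new lies in the bonds that remain. N8-C1 rises to a double bond, which makes C1 an imine carbon. C7-C1 drops to a single bond. C9-C7 rises to a double bond, and C9, now bonded to C7 and O10 alone, is the middle carbon of the ketene.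

By reaction energy is meant the difference between the separate, relaxed molecules of the two sides; both levels are run on one set of geometries, from B3LYP-D3(BJ)/def2-SVP; the comparison is of electronic energies in the gas phase. This step's reaction energy is 42.4 kcal/mol at B3LYP-D3(BJ)/def2-SVP and 31.5 kcal/mol at ωB97M-V/def2-TZVP: the reaction energy shifts by -10.9 kcal/mol. Over 226 counted steps of this class, the median shift is -10.5 kcal/mol and eight of ten fall between -11.2 kcal/mol and -9.6 kcal/mol; this step, one of those counted, lies inside that span. Given a further step of the class, the estimate of the reaction energy at ωB97M-V/def2-TZVP is the value at B3LYP-D3(BJ)/def2-SVP less 10.5 kcal/mol; the margin is 0.9 kcal/mol, as far as that span reaches from the median; such a margin covers the move from one level to the other and says nothing of the error left at the second. Worked on this step, 42.4 kcal/mol less 10.5 kcal/mol makes 31.9 kcal/mol; at ωB97M-V/def2-TZVP the calculation gives 31.5 kcal/mol, a gap of 0.4 kcal/mol, inside the margin.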